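`C[C@:6]12[C@H]([N+](=O)[O-])[C@H](C3CC3)[C@H:4]([CH:8]=[N:7]1)[N:3]=[N:5]2`

I start with what is drawn. C6 carries a methyl group, and its ring neighbour carries the nitro group. C4 carries a hydrogen, and its ring neighbour carries the cyclopropyl group. Those two neighbours are bonded to each other. A bridge of two doubly bonded nitrogens, N3 and N5, links C4 to C6. A second bridge runs through C8 and N7, with a double bond between them.

Now the whole step: `C[C@:6]12[C@H]([N+](=O)[O-])[C@H](C3CC3)[C@H:4]([CH:8]=[N:7]1)[N:3]=[N:5]2>>C[C:6]1=[N:7][CH:8]=[CH:4][C@@H](C2CC2)[C@H]1[N+](=O)[O-].[N:3]#[N:5]`

I read it bond by bond. C6-N5 breaks. N3-C4 breaks. N3-N5 rises to a triple bond, and N3 and N5 leave as dinitrogen. C6-N7 rises to a double bond. C4-C8 rises to a double bond. C8-N7 drops to a single bond. The product ring has six atoms.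

The step drawn here, read from left to right, is a retro-Diels-Alder loss of dinitrogen from the bicyclic adduct of an azine and an alkene.

How high is the barrier to this step? Is it one number or several? What happens to it as I move from one kind of energy to the next? And from which point do I count?

I fix my terms now: the level is ωB97M-V/def2-TZVP//B3LYP-D3(BJ)/def2-SVP in the gas phase and the energies are given in electronic energy, unless something else is named; a barrier is counted from the reactant at its lowest located minimum. The calculation gives a barrier in electronic energy above the reactant at its lowest located minimum at ωB97M-V/def2-TZVP//B3LYP-D3(BJ)/def2-SVP in the gas phase that comes to 9.8 kcal/mol.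

I go on term by term. Zero-point energy is my next stop. In the calculation, going from electronic energy to electronic energy with zero-point energy at B3LYP-D3(BJ)/def2-SVP in the gas phase lowers the barrier, counted from the reactant at its lowest located minimum, by 1.8 kcal/mol. The step then has a barrier in electronic energy with zero-point energy above the reactant at its lowest located minimum at ωB97M-V/def2-TZVP//B3LYP-D3(BJ)/def2-SVP in the gas phase that comes to 8.0 kcal/mol.

I move one term on. Here, going from electronic energy to enthalpy at B3LYP-D3(BJ)/def2-SVP in the gas phase lowers the barrier, counted from the reactant at its lowest located minimum, by 1.5 kcal/mol. I write down a barrier in enthalpy above the reactant at its lowest located minimum at ωB97M-V/def2-TZVP//B3LYP-D3(BJ)/def2-SVP in the gas phase that comes to 8.3 kcal/mol.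

I take the next term. The free energy of activation is the difference in free energy between the transition state and the reactant. With the harmonic treatment, going from electronic energy to free energy (harmonic, 1 atm) at B3LYP-D3(BJ)/def2-SVP in the gas phase lowers the barrier, counted from the reactant at its lowest located minimum, by 2.0 kcal/mol. I note a barrier in free energy (harmonic, 1 atm) above the reactant at its lowest located minimum at ωB97M-V/def2-TZVP//B3LYP-D3(BJ)/def2-SVP in the gas phase that comes to 7.8 kcal/mol.

Now the low modes. The treatment after Grimme yields a barrier in free energy (low modes after Grimme, 1 atm) above the reactant at its lowest located minimum at ωB97M-V/def2-TZVP//B3LYP-D3(BJ)/def2-SVP in the gas phase that comes to 7.8 kcal/mol.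

Then the standard state. For the harmonic treatment I write a barrier in free energy (harmonic, 1 M) above the reactant at its lowest located minimum at ωB97M-V/def2-TZVP//B3LYP-D3(BJ)/def2-SVP in the gas phase that comes to 7.8 kcal/mol. For the low modes after Grimme I write a barrier in free energy (low modes after Grimme, 1 M) above the reactant at its lowest located minimum at ωB97M-V/def2-TZVP//B3LYP-D3(BJ)/def2-SVP in the gas phase that comes to 7.8 kcal/mol.

That leaves the starting point. The reactant here is one molecule. The minimum at the reactant end of the path is a starting point of its own. Counted from it, the step has a barrier in electronic energy above the minimum at the reactant end of the path at ωB97M-V/def2-TZVP//B3LYP-D3(BJ)/def2-SVP in the gas phase that comes to 9.8 kcal/mol.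

Where does the step lead? It has a reaction energy of -37.1 kcal/mol in electronic energy between the minima at the two ends of the path at ωB97M-V/def2-TZVP//B3LYP-D3(BJ)/def2-SVP in the gas phase. It also has a reaction energy of -35.8 kcal/mol in electronic energy between the minima at the two ends of the path at B3LYP-D3(BJ)/def2-SVP in the gas phase.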